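`c1cncc([C:4](COC/[CH:2]=[CH:6]/[CH:9]=[CH2:1])=[CH2:8])c1`

A pyridine ring, joined through the carbon meta to its nitrogen, sits on C4 in the reaction `c1cncc([C:4](COC/[CH:2]=[CH:6]/[CH:9]=[CH2:1])=[CH2:8])c1>>c1cncc([C@@:4]23COC[C@H:2]2[CH:6]=[CH:9][CH2:1][CH2:8]3)c1`. The step drawn here, read from left to right, is an intramolecular Diels-Alder reaction. C4 is an alkene carbon with three neighbours: the pyridine ring, a methylene group of the tether, and C8 through a double bond. C8 is a terminal methylene carbon with two hydrogens and no other substituent. The tether runs from C4 through a methylene group, an ether oxygen and a second methylene group to C2, and the two alkene partners therefore belong to one chain. The diene runs over C2, C6, C9 and C1. C2 bears one hydrogen and the tether, C6 and C9 bear one hydrogen each, and C1 is a terminal methylene carbon. Two bonds form: C1-C8 joins the two methylene ends, and C2-C4 joins the tethered end of the diene to the carbon that bears the pyridine ring. C1-C9, C6-C2 and C8-C4 each drop to a single bond, and C9-C6 rises to a double bond. The product `[CH:9]1=[CH:6][C@@H:2]2COC[C@@:4]2(c2cccnc2)[CH2:8][CH2:1]1` has two new rings that share C2-C4: a six-membered carbocycle with its one double bond at C9-C6, and a five-membered ring that contains the ether oxygen. C4 is now a quaternary carbon bearing the pyridine ring, and C2 is a ring-fusion carbon with one hydrogen. Geometries from B3LYP-D3(BJ)/def2-SVP; on them electronic energies in the gas phase, barriers from the reactant at its lowest located minimum. 19.7 kcal/mol at B3LYP-D3(BJ)/def2-SVP, 25.3 kcal/mol at ωB97M-V/def2-TZVP: this step's barrier moves by +5.6 kcal/mol between the two. Among the 329 steps of its class computed alike the median move is +5.0 kcal/mol; between +4.1 kcal/mol and +6.1 kcal/mol lie eight of ten: this step lies inside that span. What to allow for on a next step of this class computed alike: 1.1 kcal/mol around the barrier at B3LYP-D3(BJ)/def2-SVP with the class's median added, as in eight of ten or more of these steps. For this step too the sum came within the allowance: 24.7 kcal/mol, 0.6 kcal/mol from its barrier at ωB97M-V/def2-TZVP.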